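`C=C/C=C/[c:4]1o[cH:1][cH:3][cH:7]1.FC(F)C[CH:2]=[O:9]`

The furan `C=C/C=C/[c:4]1[cH:7][cH:3][cH:1]o1` carries a dienyl chain on C4, while C1 bears hydrogen; C1 and C4 are the two ring carbons bonded to the ring oxygen. Its partner is an aldehyde with carbon C2 and oxygen O9: `O=CCC(F)F` in the difluoromethyl member and `O=CCF` in the fluoro member. The reaction as drawn for the difluoromethyl member is `C=C/C=C/[c:4]1o[cH:1][cH:3][cH:7]1.FC(F)C[CH:2]=[O:9]>>C=C/C=C/[C@@:4]12O[C@@H:1]([CH:3]=[CH:7]1)[C@H:2](CC(F)F)[O:9]2`. Two bonds form, C1-C2 and C4-O9. C2-O9 drops to a single bond, and C3-C7 rises to a double bond. The transition state of each member is exo, and its reacting atoms form a ring of six atoms.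

The two aldehydes differ on the carbon next to C2, which gains a bond to the furan. In the fluoro member that carbon bears a fluorine. In the difluoromethyl member it is a methylene, and the two fluorines sit on the carbon beyond it. From the structures one would expect the inductive pull of the fluorines on C2 to govern the barrier. The forecaster reasoned that such a pull weakens sharply with each intervening bond. Two fluorines beyond the methylene should roughly match or fall slightly short of one fluorine beside the carbonyl. The forecaster concluded that the fluoro member would have the lower barrier, and it guessed a size for that gap.

Unless something else is named, barriers are counted from the separated molecules and given in electronic energy, in the gas phase, at ωB97M-V/def2-TZVP//B3LYP-D3(BJ)/def2-SVP. The blind forecast that the fluoro member would have the lower barrier holds: the barrier in electronic energy above the separated molecules at ωB97M-V/def2-TZVP//B3LYP-D3(BJ)/def2-SVP in the gas phase for the difluoromethyl member, 22.7 kcal/mol, is higher than that for the fluoro member, 20.5 kcal/mol. Put as a difference, the barrier in electronic energy above the separated molecules at ωB97M-V/def2-TZVP//B3LYP-D3(BJ)/def2-SVP in the gas phase of the fluoro member lies 2.2 kcal/mol below that of the difluoromethyl member. On the size of that difference, the blind forecast of 1.3 kcal/mol for the gap by which the fluoro member would lie below the other, both barriers taken in electronic energy above the separated molecules at ωB97M-V/def2-TZVP//B3LYP-D3(BJ)/def2-SVP in the gas phase, came out 0.9 kcal/mol too small, which counts as a hit.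

The transition states come next, and with them the two forming bonds. Bond orders are Wiberg bond orders in the IAO basis, at B3LYP-D3(BJ)/def2-SVP. The change stands beside C2, and the bond to ask about is C1-C2, with C4-O9 as its counterpart across the ring. C1-C2 is further along than C4-O9 at the transition state of the difluoromethyl member, and at the transition state of the fluoro member, C4-O9 is less advanced than C1-C2. Set side by side, the two members are about the same in the C1-C2 distance, the C4-O9 distance, the share of its change in bond order that C1-C2 has made and the share of its change in bond order that C4-O9 has made, all at the transition state. Along the path, the transition state is central in both members.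

The step ends at `C=C/C=C/[C@]12C=C[C@H](O1)[C@H](CC(F)F)O2` for the difluoromethyl member and at `C=C/C=C/[C@@]12C=C[C@@H](O1)[C@@H](CF)O2` for the fluoro member. For these two ends of the path, the reaction energy in electronic energy between the separate, relaxed molecules of the two sides at ωB97M-V/def2-TZVP//B3LYP-D3(BJ)/def2-SVP in the gas phase for the fluoro member, 1.3 kcal/mol, is lower than that for the difluoromethyl member, 2.6 kcal/mol. Finally, the barrier in electronic energy above the separated molecules at B3LYP-D3(BJ)/def2-SVP in the gas phase for the difluoromethyl member, 21.6 kcal/mol, is higher than that for the fluoro member, 19.7 kcal/mol.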